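`COC(=O)O[C@@H:3](C)[C:7](=O)[N:1]=[N+:2]=[N-:9]`

A: Start with the groups. C3 carries a hydrogen, a methyl group and the oxygen of a methyl carbonate group, and its fourth bond goes to C7. C7 is a carbonyl carbon whose other neighbour is N1, the inner end of the azide chain N1, N2, N9, with the plus charge drawn on N2 and the minus charge on N9.

B: And the step as drawn?

A: Written out, it is `COC(=O)O[C@@H:3](C)[C:7](=O)[N:1]=[N+:2]=[N-:9]>>COC(=O)O[C@@H:3](C)[N:1]=[C:7]=O.[N:2]#[N:9]`.

B: Which bonds must change to get from left to right?

A: C3-N1 forms and C3-C7 breaks: C3 trades its neighbour C7 for N1. N1-N2 breaks as well. C7-N1 rises to a double bond, and N2 leaves with N9 as `N#N`. The carbonyl oxygen stays on C7, which ends up between N1 and that oxygen in `COC(=O)O[C@@H](C)N=C=O`.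

B: What name does the step carry?

A: The step drawn here, read from left to right, is a Curtius rearrangement.

B: Where was the geometry found?

A: The saddle point and the minima on both sides were optimised at B3LYP-D3(BJ)/def2-SVP. Every other level is a single point on those geometries.

B: That leaves the questions open. How far does the barrier differ from one level to the next, and how high does it stand at each?

A: One convention before any energy. Barriers are counted from the reactant at its lowest located minimum; unless something else is named they are given in electronic energy, in the gas phase, at B3LYP-D3(BJ)/def2-SVP.

B: Shifts first, then. What does the dispersion term do?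

A: In the calculation, at B3LYP-D3(BJ)/def2-SVP, in electronic energy, the D3(BJ) dispersion term moves the barrier, counted from the reactant at its lowest located minimum, by 0.7 kcal/mol, which counts as about the same.

B: Now a change of level. What does going to PBE0-D3(BJ)/def2-TZVP do?

A: The calculation says that in electronic energy in the gas phase, the change from B3LYP-D3(BJ)/def2-SVP to PBE0-D3(BJ)/def2-TZVP//B3LYP-D3(BJ)/def2-SVP moves the barrier, counted from the reactant at its lowest located minimum, by 0.8 kcal/mol, which counts as about the same.

B: And going to ωB97M-V/def2-TZVP?

A: The single point on the same geometries has it that in electronic energy in the gas phase, the change from B3LYP-D3(BJ)/def2-SVP to ωB97M-V/def2-TZVP//B3LYP-D3(BJ)/def2-SVP lowers the barrier, counted from the reactant at its lowest located minimum, by 7.5 kcal/mol.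

B: What are the barriers themselves, in the same order?

A: The list starts with a barrier of 37.5 kcal/mol in electronic energy above the reactant at its lowest located minimum at B3LYP-D3(BJ)/def2-SVP in the gas phase. Next comes a barrier of 36.8 kcal/mol in electronic energy above the reactant at its lowest located minimum at B3LYP/def2-SVP//B3LYP-D3(BJ)/def2-SVP in the gas phase.

B: And the remaining two levels?

A: One stands at a barrier of 36.7 kcal/mol in electronic energy above the reactant at its lowest located minimum at PBE0-D3(BJ)/def2-TZVP//B3LYP-D3(BJ)/def2-SVP in the gas phase. The other comes out as a barrier of 30.0 kcal/mol in electronic energy above the reactant at its lowest located minimum at ωB97M-V/def2-TZVP//B3LYP-D3(BJ)/def2-SVP in the gas phase.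

B: Now the two sides of the reaction: the azide on the left, the product with its isocyanate group and the dinitrogen on the right. What lies between them, level by level?

A: The list opens with a reaction energy of -47.9 kcal/mol in electronic energy between the separate, relaxed molecules of the two sides at B3LYP-D3(BJ)/def2-SVP in the gas phase. Next comes a reaction energy of -50.8 kcal/mol in electronic energy between the separate, relaxed molecules of the two sides at B3LYP/def2-SVP//B3LYP-D3(BJ)/def2-SVP in the gas phase. The third entry is a reaction energy of -47.8 kcal/mol in electronic energy between the separate, relaxed molecules of the two sides at PBE0-D3(BJ)/def2-TZVP//B3LYP-D3(BJ)/def2-SVP in the gas phase. The list closes with a reaction energy of -57.5 kcal/mol in electronic energy between the separate, relaxed molecules of the two sides at ωB97M-V/def2-TZVP//B3LYP-D3(BJ)/def2-SVP in the gas phase.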